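`C[C:3]([CH3:2])=[C:7](C)[CH-:1][N+:6]#[C:5]C#N>>C[C:3](=[CH2:2])/[C:7](C)=[CH:1]\[N:6]=[CH:5]\C#N`

`C[C:3]([CH3:2])=[C:7](C)[CH-:1][N+:6]#[C:5]c1cccc(C#N)c1>>C[C:3](=[CH2:2])/[C:7](C)=[CH:1]\[N:6]=[CH:5]\c1cccc(C#N)c1`

As drawn, from left to right, either reaction is a [1,6] shift of hydrogen from a methyl group, cis to the dipole on the far carbon of the vinyl group, to the nitrile carbon of a C-vinyl nitrile ylide, giving a 2-azatriene.

The cyano member and the 3-cyanophenyl member share the whole reacting chain, from C2 through to C5. Each reactant is neutral overall but drawn with formal charges: C1 carries the negative one and N6 the positive one, and N6 is triply bonded to C5. C1 is also bonded to C7, which bears a methyl group and is double bonded to C3. C3 bears two carbons besides C7: a plain methyl group and C2, the methyl carbon that holds H2.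

In both members one bond forms and one breaks: H2-C5 forms and H2-C2 breaks. Along the chain, C2-C3 rises to a double bond, C3-C7 drops to a single bond, and C7-C1 rises to a double bond.

The one change is the group on C5. In the cyano member it is a cyano group, bonded to C5 through its carbon. In the 3-cyanophenyl member it is a phenyl ring, bonded to C5 through a ring carbon and bearing a cyano group meta to that point. Either way the group sits directly on a reacting atom, the one that gains a bond to H2.

Each product is an azatriene with no formal charges: C2 is a methylene end, N6 is double bonded to C5, and C5 bears the former H2 and the varied group.

A barrier means, for both members, the height above the reactant at its lowest located minimum; no lower barrier is named where the two lie within 1.0 kcal/mol; every barrier below is an electronic energy in the gas phase; no structure is optimised anew for either level: the geometries are those of B3LYP-D3(BJ)/def2-SVP.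

At M06-2X/def2-TZVP one finds a barrier of 17.5 kcal/mol for the cyano member and of 15.7 kcal/mol for the 3-cyanophenyl member; between the two lies a gap of 1.8 kcal/mol, the 3-cyanophenyl member being the lower.

The cyano member comes to a barrier of 16.6 kcal/mol at ωB97M-V/def2-TZVP, the 3-cyanophenyl member to one of 14.8 kcal/mol: the two lie 1.8 kcal/mol apart, and the 3-cyanophenyl member has the lower barrier.

Between M06-2X/def2-TZVP and ωB97M-V/def2-TZVP the two barriers move by -0.9 kcal/mol (the cyano member) and -0.9 kcal/mol (the 3-cyanophenyl member); the gap, the 3-cyanophenyl member's barrier less the cyano member's, stays at -1.8 kcal/mol: unchanged to the tenth.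

Across 123 counted pairs of 113 reactions in this class, the same change of level moves a barrier by 0.9 kcal/mol in the median and a pair's gap by 0.1 kcal/mol, sizes without sign; eight of ten gaps move by 0.4 kcal/mol or less; 40 of the pairs have a gap that is called at M06-2X/def2-TZVP: at ωB97M-V/def2-TZVP the order is kept in 38 of these, turned round in none and too close to call in 2; the class's count takes in this pair too.

If a further pair of this class is in question, carry the gap over from M06-2X/def2-TZVP to ωB97M-V/def2-TZVP unchanged and allow 0.4 kcal/mol, which covers eight cases of ten; the barriers themselves move at least twice as far: 0.9 kcal/mol in the median against 0.1 kcal/mol; the 0.4 kcal/mol comes from the spread of the gaps' moves and says nothing of the error of either level.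

Worked on this pair: a move of 0.0 kcal/mol, within the allowance of 0.4 kcal/mol; the pair's order holds: the 3-cyanophenyl member has the lower barrier at M06-2X/def2-TZVP and at ωB97M-V/def2-TZVP.

How often such an estimate holds was counted on some computed cases of the class; for further cases it may hold less often.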